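`N#Cc1cccc([C@@H:9]2[CH2:8][C:2](=O)[O:1]2)c1>>N#Cc1cccc([CH:9]=[CH2:8])c1.O=[C:2]=[O:1]`

`O=[C:2]1[CH2:8][C@H:9](c2ccc(Br)cc2)[O:1]1>>O=[C:2]=[O:1].Brc1ccc([CH:9]=[CH2:8])cc1`

As drawn, from left to right, either reaction is a loss of carbon dioxide from a beta-lactone ([2+2] cycloreversion to an alkene).

The 3-cyanophenyl member and the 4-bromophenyl member start from the same kind of molecule: a four-membered lactone ring with an aryl group on it. Read round the ring, O1 is bonded to the carbonyl carbon C2, C2 to the methylene carbon C8, C8 to C9, and C9 back to O1. C9 carries one hydrogen and the aryl group. In both members, C8-C2 breaks and C9-O1 breaks, which opens the ring into two separate molecules. C8-C9 rises to a double bond, and O1-C2 rises to a double bond. One product is carbon dioxide, built from C2, O1 and the carbonyl oxygen. The other product is an aryl alkene, with C8 as its methylene end and the aryl group still on C9. The one thing changed is that aryl group: 3-cyanophenyl in one member, 4-bromophenyl in the other. It sits directly on C9, an atom whose bond to O1 breaks. On the benzene ring, the cyano group stands meta to the carbon attached to C9, and the bromine stands para to it. Both substituents are further off from the reacting atoms, and neither takes part in the bond changes as drawn.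

Two barriers that lie 1.0 kcal/mol or less apart count as too close to call; one set of geometries, from B3LYP-D3(BJ)/def2-SVP, serves both levels; every barrier below is an electronic energy in the gas phase; for either member a barrier is the height above the reactant at its lowest located minimum.

For the 3-cyanophenyl member the barrier at B3LYP-D3(BJ)/def2-SVP is 34.2 kcal/mol, for the 4-bromophenyl member it is 32.0 kcal/mol; the 4-bromophenyl member's is the lower by 2.2 kcal/mol.

At ωB97M-V/def2-TZVP, the 3-cyanophenyl member has a barrier of 40.9 kcal/mol and the 4-bromophenyl member one of 39.2 kcal/mol, a gap of 1.7 kcal/mol with the 4-bromophenyl member as the lower.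

The change from B3LYP-D3(BJ)/def2-SVP to ωB97M-V/def2-TZVP moves the 3-cyanophenyl member's barrier by +6.7 kcal/mol and the 4-bromophenyl member's by +7.2 kcal/mol; the 4-bromophenyl member's barrier less the 3-cyanophenyl member's makes a gap of -2.2 kcal/mol before the change and of -1.7 kcal/mol after, a move of 0.5 kcal/mol.

Taking the counted pairs of the class together, 196 pairs of 106 reactions, the sizes of the moves have these medians: 6.1 kcal/mol for a barrier, 0.8 kcal/mol for a gap; for eight of ten gaps the move is 2.0 kcal/mol or less; where the gap is called at B3LYP-D3(BJ)/def2-SVP, in 151 pairs, the order holds at ωB97M-V/def2-TZVP in 119, turns in 4 and is too close to call in 28; the count holds this pair too.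

For a further pair of this class, what the gap is at B3LYP-D3(BJ)/def2-SVP serves as the estimate at ωB97M-V/def2-TZVP, and 2.0 kcal/mol is what eight of ten keep within; a barrier by itself moves by 6.1 kcal/mol in the median, at least twice as far as a gap (0.8 kcal/mol); what is counted is how the change of level carries through a pair, not the error of either level.

The gap of this pair moves by 0.5 kcal/mol, which lies within the 2.0 kcal/mol of eight in ten; the pair's order holds: the 4-bromophenyl member has the lower barrier at B3LYP-D3(BJ)/def2-SVP and at ωB97M-V/def2-TZVP.

How often such an estimate holds was counted on some computed cases of the class; for further cases it may hold less often.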